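Which bonds have to be made and broken in `CC(=O)[N-:2][N+:3](C)=[CH2:5].Br[C:6]#[CH:1]>>CC(=O)[N:2]1[N:3](C)[CH2:5][CH:1]=[C:6]1Br`, and what does each molecule bring to them?

C5-C1 and N2-C6 are the two bonds to make. The step drawn here, read from left to right, is a 1,3-dipolar cycloaddition of an azomethine imine to an alkyne. Take the left side of the arrow. The azomethine imine is an open chain of three reacting atoms, N2, N3 and C5. N2 carries the formal negative charge and an acetyl group. N3 carries the formal positive charge and a methyl group, and it is double-bonded to C5, a methylene carbon. The partner is bromoacetylene, a two-carbon alkyne: C6 bears the bromine atom and C1 bears a hydrogen atom. On the right side stands one neutral molecule, a five-membered ring made of N2, N3, C5, C1 and C6. The new bond N2-C6 places the ring nitrogen with the acetyl group next to the carbon with the bromine atom. The new bond C5-C1 places the methylene carbon next to the carbon with the hydrogen atom. C5-N3 drops to a single bond. C1-C6 drops to a double bond, the one double bond of the ring. No bond breaks outright. Both nitrogens are formally neutral in the product.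

All energies are electronic energies in the gas phase; one set of geometries, optimised at B3LYP-D3(BJ)/def2-SVP, serves both levels; reaction energies are differences between the separate, relaxed molecules of the two sides. This step's reaction energy is -54.7 kcal/mol at B3LYP/def2-SVP and -62.7 kcal/mol at B3LYP-D3(BJ)/def2-SVP: a shift of -8.0 kcal/mol. Over 137 counted steps of this class, the shift has a median of -7.9 kcal/mol, eight of ten from -9.4 kcal/mol to -6.8 kcal/mol; this step, one of those counted, lies inside that span. For a further step in this class, take 7.9 kcal/mol off its reaction energy at B3LYP/def2-SVP to estimate the one at B3LYP-D3(BJ)/def2-SVP, with a margin of 1.5 kcal/mol, that span's farthest reach from its median; the margin is on the shift between the two levels alone, not on how accurate either level is. Applied to this step, the rule turns -54.7 kcal/mol into -62.6 kcal/mol (less 7.9 kcal/mol), where B3LYP-D3(BJ)/def2-SVP gives -62.7 kcal/mol, 0.1 kcal/mol away, inside the margin.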